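I begin with what the forecaster could see: the structures, the bonds that change, the level and the medium. What it could not see was any number from the calculation. So I put myself in the same seat and read the drawing.

The step as drawn is `COc1ccc([C:6]2=[C:5](C)[CH2:7][S@:9](=O)[O:1][CH2:8]2)cc1>>COc1ccc([C:6]([C:5](C)=[CH2:7])=[CH2:8])cc1.O=[S:9]=[O:1]`.

The step drawn here, read from left to right, is a retro-hetero-Diels-Alder loss of sulfur dioxide from a sultine to a diene.

I read the ring next. C6, C5, C7, S9, O1 and C8 make a six-membered ring. The ring double bond lies between C5 and C6. C5 bears a methyl group. C6 bears the methoxyphenyl group. C7 and C8 are the two ring methylene carbons. C7 is tied to S9, and C8 is tied to O1. S9 also carries a second oxygen.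

Now the changes, read straight off the two sides. C7-S9 breaks. C8-O1 breaks. C5-C6 drops to a single bond. C7-C5 rises to a double bond, and so does C6-C8. O1-S9 rises to a double bond. C7 and C8 end up as the methylene ends of the diene. S9 leaves with both oxygens as sulfur dioxide. I commit to that reading and move on.

What did the forecaster make of this? The forecaster pictured both ring bonds breaking in one uneven motion. The forecaster reasoned that C7-S9 was long and weak from the start. The forecaster reasoned that sulfur would readily accept electron density on its way to the dioxide. It expected C7-S9 to be the bond stretched most at the transition state. The forecaster reasoned that C8-O1 was shorter and stronger, and that it would be stretched less. The forecaster thought that the methoxyphenyl and methyl groups would stabilize the growing diene, and that the barrier would come down with it. The forecaster argued that weak ring bonds would also make the loss easy. It guessed a figure for the free energy barrier from these points. The forecaster concluded that the transition state would be central overall.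

I turn to the calculation and take the bonds one at a time. The calculation has C7-S9 measuring 1.84 Å at the reactant end of the path, then C7-S9 measuring 2.21 Å at the transition state. The forecast of 2.45 Å for C7-S9 is 0.24 Å longer than the calculated value.

On to the carbon-oxygen bond. The optimised structures have C8-O1 measuring 1.43 Å at the reactant end of the path, then C8-O1 measuring 2.01 Å at the transition state. The forecast of 2.05 Å for C8-O1 is 0.04 Å longer than the calculated value and counts as a hit. The guess that C7-S9 would be stretched most does not hold: C8-O1 has lengthened more.

What moves along the path at the saddle point? It carries a single imaginary frequency of 345i cm-1. C7-S9 makes up 24% of the stretching of the two breaking bonds in the imaginary mode, and C8-O1 makes up 76% of the stretching of the two breaking bonds in the imaginary mode.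

How far have the bonds come? Bond orders are Wiberg bond orders in the IAO basis and charges are IAO charges, at B3LYP-D3(BJ)/def2-SVP. The two breaking bonds show a bond order of 0.46 for C7-S9 at the transition state and a bond order of 0.38 for C8-O1. The carbon frame shows a bond order of 1.32 for C7-C5, a bond order of 1.42 for C6-C8 and a bond order of 1.37 for C5-C6. Beside them stands a bond order of 1.11 for O1-S9. C7-S9 has covered 51% of the way to its product bond order, and C8-O1 has covered 61% of the way to its product bond order. On average the two breaking bonds stand at 56% of their change in bond order. The calculation adds a synchronicity of 0.91 at the transition state. The blind forecast that the transition state would be central holds: the saddle point is central.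

The height of the climb remains. Barriers are counted from the minimum at the reactant end of the path; unless something else is named they are given in free energy (low modes after Grimme, 1 M), in the gas phase, at ωB97M-V/def2-TZVP//B3LYP-D3(BJ)/def2-SVP. Between the two ends I note a 3.4 kcal/mol reaction energy in free energy (low modes after Grimme, 1 M) between the minima at the two ends of the path at ωB97M-V/def2-TZVP//B3LYP-D3(BJ)/def2-SVP in the gas phase. One look at the medium comes next. Going from the gas phase to the SMD (solvation model based on density) continuum model of acetonitrile at B3LYP-D3(BJ)/def2-SVP, in electronic energy, raises the barrier, counted from the reactant at its lowest located minimum, by 1.1 kcal/mol. Going from the gas phase to the SMD (solvation model based on density) continuum model of toluene at B3LYP-D3(BJ)/def2-SVP, in electronic energy, moves the barrier, counted from the reactant at its lowest located minimum, by 1.0 kcal/mol, which counts as about the same. Now the levels, one after the other. Keeping the structures of the saddle point and of the minima on both sides as B3LYP-D3(BJ)/def2-SVP gave them, the barrier in free energy (low modes after Grimme, 1 M) above the minimum at the reactant end of the path in the gas phase is 16.9 kcal/mol at B3LYP-D3(BJ)/def2-SVP, 18.1 kcal/mol at B3LYP/6-31G(d), 13.3 kcal/mol at B3LYP-D3(BJ)/def2-TZVP, 22.5 kcal/mol at ωB97X-D/6-311+G(d,p) and 21.8 kcal/mol at ωB97M-V/def2-TZVP. The blind forecast of 23.0 kcal/mol for the barrier in free energy (low modes after Grimme, 1 M) above the minimum at the reactant end of the path at ωB97M-V/def2-TZVP//B3LYP-D3(BJ)/def2-SVP in the gas phase lies 1.2 kcal/mol over the calculated value and counts as a hit.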